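I start where the forecaster started. It saw the structures, the bonds that change, the level and the medium. It saw no number of the calculation. So I begin with the drawing alone. Here is the reaction: `[H]/N=[CH:5]/[C:3](=O)/[N:8]=[CH:2]/C>>[H]/N=[CH:5]/[CH:2](C)[N:8]=[C:3]=O`.

Now I read it. C5 sits on C3 in the reactant. In the product C5 sits on C2, the carbon that carries the methyl group. So C3-C5 breaks and C5-C2 forms. C3-N8 rises to a double bond. C2-N8 drops to a single bond. C2 ends up bonded to its methyl group, to C5, to N8 and to one hydrogen. C3 ends up bonded to N8 and its oxygen alone, as the centre of an isocyanate. The reacting atoms C3, N8, C2 and C5 form a ring of four atoms at the transition state. That is all the drawing gives me.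

Next comes the reasoning from the drawing. The forecaster reasoned that a carbon shift through four centres would suit concerted orbital overlap poorly. It expected the four-membered ring to add to the cost. It thought the imine double bond on C5 could delocalize charge. It reasoned that the developing isocyanate should lower the barrier. The forecaster concluded that the cost would outweigh that help.

The forecaster expected both partial bonds to be stretched beyond a normal single bond. It expected them to be of comparable length. It reasoned that the developing isocyanate would help the breaking of C3-C5. It expected C3-C5 to be slightly shorter than C5-C2. The forecaster assumed that bond making and bond breaking would be balanced. It concluded that the transition state should sit near the middle of the path.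

Now I go to the calculation, one question at a time. What does the path look like? The path has a single stage. The saddle point shows a single imaginary frequency of 887i cm-1. What moves in that mode? Of the stretching of the two forming and breaking bonds in the imaginary mode, C5-C2 makes up 39%. Of the stretching of the two forming and breaking bonds in the imaginary mode, C3-C5 makes up 61%.

I take the forming bond next. My yardstick is the finished bond, with C5-C2 measuring 1.52 Å at the product end of the path. The calculation has C5-C2 measuring 2.14 Å at the transition state. The forecast of 2.20 Å for C5-C2 came out 0.06 Å too long, which counts as a hit.

Now the breaking bond. It sets out with C3-C5 measuring 1.52 Å at the reactant end of the path. The optimised saddle point has C3-C5 measuring 1.86 Å at the transition state. The forecast of 2.12 Å for C3-C5 came out 0.26 Å too long.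

Lengths are done, so I turn to the electrons. Charges are IAO charges and bond orders are Wiberg bond orders in the IAO basis, at B3LYP-D3(BJ)/def2-SVP. I pair each atom with itself. Take C5. The calculation assigns 0.00 e on C5 at the reactant end of the path and -0.10 e on C5 at the transition state. Take C3. I set 0.42 e on C3 at the reactant end of the path beside 0.46 e on C3 at the transition state. Take C2. Here I find 0.10 e on C2 at the reactant end of the path and 0.18 e on C2 at the transition state.

How far have the bonds come? The saddle point carries a bond order of 0.32 for C5-C2 and a bond order of 0.50 for C3-C5. The remaining two ring bonds show a bond order of 1.47 for C3-N8 and a bond order of 1.21 for C2-N8. I want these as progress. C5-C2 stands at 32% of its change in bond order. C3-C5 stands at 48% of its change in bond order. On average the two forming and breaking bonds stand at 40% of their change in bond order. The blind forecast that the transition state would be central does not hold: the transition state is early.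

One question remains: how high is the pass? The level is ωB97M-V/def2-TZVP//B3LYP-D3(BJ)/def2-SVP in the gas phase and the energies are given in electronic energy, unless something else is named; a barrier is counted from the minimum at the reactant end of the path. The step as a whole comes with a -13.1 kcal/mol reaction energy in electronic energy between the minima at the two ends of the path at ωB97M-V/def2-TZVP//B3LYP-D3(BJ)/def2-SVP in the gas phase. For the climb, the calculation arrives at a 72.7 kcal/mol barrier in electronic energy above the minimum at the reactant end of the path at ωB97M-V/def2-TZVP//B3LYP-D3(BJ)/def2-SVP in the gas phase. The blind forecast of 45.0 kcal/mol for the barrier in electronic energy above the minimum at the reactant end of the path at ωB97M-V/def2-TZVP//B3LYP-D3(BJ)/def2-SVP in the gas phase came out 27.7 kcal/mol too low.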